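`C/[N:4]=[CH:3]/[O:2][CH:6]=O>>C[N:4]([CH:3]=[O:2])[CH:6]=O`

`CC(=O)c1ccc([C:6](=O)[O:2]/[CH:3]=[N:4]/C)cc1>>CC(=O)c1ccc([C:6](=O)[N:4](C)[CH:3]=[O:2])cc1`

Each of the two reactions drawn here, read from left to right, is a Mumm rearrangement.

The working core is identical in both starting materials. N4 carries a methyl group and is double-bonded to C3, C3 carries one hydrogen and is bonded to O2, and O2 is bonded to the acyl carbon C6, which has its own carbonyl oxygen. A synthetic chemist reads each of these as an isoimide, an imine carbon with an acyloxy group on it. In the hydrogen member and the 4-acetylphenyl member alike, the acyl group is handed from oxygen to nitrogen: N4-C6 forms and O2-C6 breaks. C3-O2 rises to a double bond, and C3-N4 drops to a single bond. The one group that is changed sits directly on C6, the carbon that swaps its partner O2 for N4. In the hydrogen member that group is a plain hydrogen, which makes C6 and its oxygen a formyl group. In the 4-acetylphenyl member it is a benzene ring joined to C6 through one ring carbon, with an acetyl group para to C6. No bond to that acetyl group forms or breaks. The products are imides, with N4 bonded to the methyl carbon, C3 and C6, and O2 as the carbonyl oxygen of a new formyl group on C3. The hydrogen member gives an imide with two formyl groups on nitrogen. The 4-acetylphenyl member gives one with a formyl group and an acetyl-substituted benzoyl group there.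

Electronic energy and the gas phase hold for every barrier here; both levels are asked on one set of geometries, optimised at B3LYP-D3(BJ)/def2-SVP; a barrier means, for both members, the height above the reactant at its lowest located minimum; at 1.0 kcal/mol or less a gap counts as too close to call. At B3LYP/def2-SVP one finds a barrier of 23.0 kcal/mol for the hydrogen member and of 24.2 kcal/mol for the 4-acetylphenyl member; between the two lies a gap of 1.2 kcal/mol, the hydrogen member being the lower. At B3LYP-D3(BJ)/def2-SVP, the hydrogen member has a barrier of 22.8 kcal/mol and the 4-acetylphenyl member one of 22.4 kcal/mol, a gap of 0.4 kcal/mol: too close to call. The change from B3LYP/def2-SVP to B3LYP-D3(BJ)/def2-SVP moves the hydrogen member's barrier by -0.2 kcal/mol and the 4-acetylphenyl member's by -1.8 kcal/mol: the gap (the 4-acetylphenyl member's barrier less the hydrogen member's) goes from +1.2 kcal/mol to -0.4 kcal/mol and so moves by 1.6 kcal/mol. Among 136 counted pairs that 109 reactions of the class form, by size, the median move is 1.3 kcal/mol for a barrier and 0.6 kcal/mol for a gap, and eight gaps of ten move by 1.4 kcal/mol or less; where the gap is called at B3LYP/def2-SVP, in 92 pairs, the order holds at B3LYP-D3(BJ)/def2-SVP in 67, turns in none and is too close to call in 25; this pair is among those counted. If a further pair of this class is in question, the gap at B3LYP/def2-SVP stands for the gap at B3LYP-D3(BJ)/def2-SVP, give or take 1.4 kcal/mol in eight cases of ten; the barriers themselves move at least twice as far: 1.3 kcal/mol in the median against 0.6 kcal/mol; none of these numbers says how accurate either level is. With 1.6 kcal/mol, the move of this pair's gap lies beyond the 1.4 kcal/mol that eight of ten keep; and the order that is called at B3LYP/def2-SVP cannot be called at B3LYP-D3(BJ)/def2-SVP.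

How often such an estimate holds was counted on some computed cases of the class; for further cases it may hold less often.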